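Of the carbon-oxygen bond that breaks and the carbon-carbon bond that forms in this step, which changes first along the path? The step is drawn as `O=[N+]([O-])c1ccc(/[CH:5]=[CH:6]\[CH2:9][O:2][CH:8]=[CH2:1])cc1>>O=[N+]([O-])c1ccc([C@@H:5]([CH2:1][CH:8]=[O:2])[CH:6]=[CH2:9])cc1`. The step drawn here, read from left to right, is a Claisen-type [3,3]-sigmatropic rearrangement of an allyl vinyl or allyl aryl ether, sulfide or amine.

Read from the left, the reactant holds a chain of six atoms: C1, C8, O2, C9, C6, C5. C1 is the methylene end of the vinyl group on oxygen, C9 is the methylene next to oxygen, and C5 carries a benzene ring with a nitro group para to the chain. Across the ends of this chain C1-C5 forms, and within it O2-C9 breaks. In the drawn product, C8-O2 rises to a double bond, C9-C6 rises to a double bond, C1-C8 drops to a single bond and C6-C5 drops to a single bond, leaving an aldehyde at C8 and a vinyl group on C5.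

That leaves several questions open. How long are the two reacting bonds at the saddle point, and how far has each come? What becomes of the drawn double bonds meanwhile? Does charge shift on O2 and on C5, the atom that bears the ring?

At the transition state the reacting atoms form a ring of six atoms, in a boat. The optimised structure has C1-C5 at 2.49 Å and O2-C9 at 2.02 Å at the transition state. For scale, the two ends of the path offer O2-C9 measuring 1.42 Å at the reactant end of the path and C1-C5 measuring 1.54 Å at the product end of the path.

Charges are IAO charges and bond orders are Wiberg bond orders in the IAO basis, at B3LYP-D3(BJ)/def2-SVP. In these terms the saddle point carries C1-C5 with a bond order of 0.27 at the transition state and O2-C9 with a bond order of 0.35. C1-C5 has made 27% of its change in bond order, and O2-C9 has made 64% of its change in bond order. At the transition state, O2-C9 is further along than C1-C5. On average the two forming and breaking bonds stand at 45% of their change in bond order at the transition state, and the saddle point is central.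

The remaining chain bonds come next. On the oxygen side the calculation has C8-O2 with a bond order of 1.44 at the transition state and C1-C8 with a bond order of 1.50. On the aryl side it has C9-C6 with a bond order of 1.46 and C6-C5 with a bond order of 1.45.

As for charge, the oxygen atom shows a charge of -0.32 e on O2 at the reactant end of the path beside a charge of -0.41 e on O2 at the transition state. The ring-bearing carbon shows a charge of -0.15 e on C5 at the reactant end of the path beside a charge of -0.08 e on C5 at the transition state.

The question from the opening can now be closed. Along the path the bonds change in one stage, and along the path O2-C9 changes before C1-C5.

How high does this saddle point stand, and where does the step end? Unless something else is named, an energy here is an electronic energy at ωB97M-V/def2-TZVP on geometries from B3LYP-D3(BJ)/def2-SVP in the gas phase and a barrier is counted from the minimum at the reactant end of the path. The calculation gives a barrier of 40.6 kcal/mol above the minimum at the reactant end of the path, in electronic energy at ωB97M-V/def2-TZVP//B3LYP-D3(BJ)/def2-SVP in the gas phase. The step ends at the product `C=C[C@H](CC=O)c1ccc([N+](=O)[O-])cc1`, with a reaction energy of -15.2 kcal/mol between the minima at the two ends of the path, in electronic energy at ωB97M-V/def2-TZVP//B3LYP-D3(BJ)/def2-SVP in the gas phase.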